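`C[C:3](Cl)=[CH2:7].C[C:10](=[O:4])[O:2][OH:6]>>C[C@:3]1(Cl)[CH2:7][O:6]1.C[C:10]([OH:4])=[O:2]` On the way to the transition state, does the charge of the peroxy oxygen bonded to the acyl carbon of the peracid change by the largest amount toward negative?

As drawn, a chloro-substituted alkene meets a peracid; an epoxide and a carboxylic acid leave. The new bonds are C7-O6, C3-O6 and H6-O4; O6-H6 and O6-O2 break. In the calculation each end of the path is one complex in which the molecules lie side by side.

Atom by atom, the IAO charge, at B3LYP-D3(BJ)/def2-SVP, in e at the reactant end of the path, then at the transition state, then at the product end: C7 -0.31, -0.19, -0.08; C3 0.03, 0.09, 0.22; O6 -0.34, -0.38, -0.38; H6 0.35, 0.34, 0.34; O2 -0.16, -0.35, -0.48; C10 0.52, 0.52, 0.53; O4 -0.44, -0.51, -0.48.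

O2 is the peroxy oxygen that joins the acyl carbon C10 to the hydroxyl oxygen O6, and on the way to the transition state O2 has become more negative by 0.19 e: the largest such shift among the named atoms. C7 is the methylene end of the alkene, next to the carbon that bears chlorine and methyl, and the largest shift toward positive charge among the named atoms on the way to the transition state is C7's: 0.12 e. Of the whole shift in charge on the named atoms about half lies before the transition state.

Bond by bond, the Wiberg order (IAO basis, at B3LYP-D3(BJ)/def2-SVP) at the reactant end of the path, the transition state, the product end: C7-O6 0.00, 0.43, 0.91; C3-O6 0.00, 0.21, 0.94; H6-O4 0.08, 0.16, 0.75; O6-H6 0.77, 0.70, 0.10; O6-O2 0.98, 0.48, 0.00; O2-C10 1.08, 1.33, 1.74; C7-C3 1.91, 1.46, 0.99; C10-O4 1.74, 1.57, 1.14.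

O6-O2 is the peroxide link of the peracid and O6-H6 its hydroxyl bond; of the bonds that form or break, O6-O2, which breaks, has come furthest at the transition state, 51% of its change in bond order, and O6-H6, which breaks, least, 11%. Reactant end of the path, transition state, product end: in that order, the sum of the Wiberg orders of the changing bonds that end at one atom: O2 (O6-O2 and O2-C10): 2.06, 1.81, 1.74, the transition state's neither the lowest nor the highest of the three by as much as 0.10; C7 (C7-O6 and C7-C3): 1.91, 1.89, 1.90, all three within 0.10 of each other.

For the passage of O6 from the peracid to the alkene carbons, the calculation gives a barrier of 26.9 kcal/mol in electronic energy above the separated molecules at ωB97M-V/def2-TZVP//B3LYP-D3(BJ)/def2-SVP in the gas phase.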